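The reaction `COCc1cccc([C:5]#[N+:2][S-:6])c1.Cl[C:1]#[CH:8]>>COCc1cccc(-[c:5]2[n:2][s:6][c:1](Cl)[cH:8]2)c1` has two bonds to make, C5-C8 and S6-C1. As drawn, from left to right, this step is a 1,3-dipolar cycloaddition of a nitrile sulfide to an alkyne. Every atom of both reactants is found again in the product, and the drawn structures show no bond that has to be broken outright. The nitrile sulfide `COCc1cccc([C:5]#[N+:2][S-:6])c1` contains a chain of three atoms, C5, N2 and S6. C5 and N2 are joined by a triple bond, N2 carries a formal positive charge, and S6, at the end of the chain, carries a formal negative charge and has no other substituent. C5, at the opposite end, bears a benzene ring, and this ring has a methoxymethyl group meta to C5. The alkyne `[CH:8]#[C:1]Cl` is a far smaller partner in atom count, with two carbons joined by a triple bond: C1 bears chlorine and C8 bears hydrogen. In the pairing as drawn, the aryl-bearing C5 meets the hydrogen-bearing C8, and the sulfur atom S6 meets the chlorine-bearing C1. C5-N2 and C8-C1, both triple bonds in the reactants, are ring bonds in the product. The product `COCc1cccc(-[c:5]2[cH:8][c:1](Cl)[s:6][n:2]2)c1` is neutral, with no formal charges, and has a new five-membered ring of C5, N2, S6, C1 and C8. In that ring C5 keeps the substituted benzene ring, C1 keeps its chlorine alongside the new bond to sulfur, and C8 keeps its hydrogen. The methoxymethyl group takes no part in the bond changes. On geometries from B3LYP-D3(BJ)/def2-SVP throughout: electronic energies in the gas phase, with barriers from the separated molecules. At B3LYP-D3(BJ)/def2-SVP this step's barrier is 8.5 kcal/mol, at ωB97M-V/def2-TZVP 12.3 kcal/mol: a move by +3.8 kcal/mol. For that change the class's median is +3.9 kcal/mol over 298 steps computed alike; eight of ten lie between +3.2 kcal/mol and +5.3 kcal/mol; this step lies inside that span. A next step of this class computed alike: its barrier at B3LYP-D3(BJ)/def2-SVP plus the class's median, give or take 1.4 kcal/mol, is what to expect at ωB97M-V/def2-TZVP: it held in eight of ten or more of these steps. On this step itself 8.5 kcal/mol with the median added gives 12.4 kcal/mol, 0.1 kcal/mol from the 12.3 kcal/mol at ωB97M-V/def2-TZVP: within that allowance.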